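Read the reaction as drawn: `C[CH:3](C)[C:7](=O)/[C:1](N)=[CH:9]\N>>C[CH:3](C)[CH:9](N)[C:1](N)=[C:7]=O`. In the reactant `C[CH:3](C)[C:7](=O)/[C:1](N)=[CH:9]\N`, C3 is the central carbon of an isopropyl group and is bonded to the carbonyl carbon C7. C7 is bonded to C1, which carries an amino group, and C1 is double-bonded to C9, which carries a second amino group and one hydrogen. In the product `C[CH:3](C)[CH:9](N)[C:1](N)=[C:7]=O`, the isopropyl group sits on C9, and C7 holds two cumulated double bonds, one to C1 and one to oxygen.

Two bonds to C3 change hands. C3-C9 forms. C3-C7 breaks. In the drawing, C7-C1 rises to a double bond and C1-C9 drops to a single bond. The reacting atoms C3, C7, C1 and C9 make up a ring of four atoms at the transition state.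

What would one expect from the structures alone? The forecaster reasoned that an alkyl carbon shifting over three atoms has no easy concerted option, so that both bonds to C3 should be stretched well beyond normal single bonds. The forecaster thought the two amino groups and the secondary carbon would help somewhat by supporting partial charge or radical character. The forecaster argued that giving up the conjugated reactant for a cumulated system should put the product above the reactant, and that the transition state would therefore lean toward the product. It reasoned that C3-C7 should then be a little longer than C3-C9, and that C3-C9 would be further along than C3-C7. The forecaster concluded that the barrier should be large.

Now the geometry of the saddle point. The calculation gives 2.23 Å for C3-C9 and 2.20 Å for C3-C7 at the transition state. On the forming bond, the forecast of 2.18 Å for C3-C9 came out 0.05 Å too short, which counts as a hit. On the breaking bond, the forecast of 2.25 Å for C3-C7 came out 0.05 Å too long, which counts as a hit.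

How far has each bond come? A word on terms: by bond order is meant the Wiberg bond order in the IAO basis, by charge the IAO charge, at B3LYP-D3(BJ)/def2-SVP on the data set's geometries. The calculation gives a C3-C9 bond order of 0.37 at the transition state and a C3-C7 bond order of 0.34. Put as shares of the change, C3-C9 stands at 38% of its change in bond order, and C3-C7 stands at 66% of its change in bond order. On the comparison of the two: the blind forecast that C3-C9 would be further along than C3-C7 at the transition state has the numbers leaning against it: they put C3-C7 ahead, though not by enough on every measure for a firm call. The backbone of the ring shows a C7-C1 bond order of 1.49 at the transition state and a C1-C9 bond order of 1.08. How is charge spread over the three carbons involved in the shift? The calculation puts -0.21 e on C3, 0.33 e on C7 and 0.08 e on C9. As for where the saddle point stands between the two sides, on average the two forming and breaking bonds stand at 52% of their change in bond order, and the saddle point is central.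

That leaves the energies. For these, what follows is electronic energy at B3LYP-D3/TZVP in the gas phase wherever nothing else is named, with each barrier counted from the reactant as the data set optimised it on its own. The energies are the RGD1 data set's own, at B3LYP-D3/TZVP; the set assigned the saddle point to this reaction with a trained classifier and reports no path followed from it at a DFT level; bond orders and charges are ours, at B3LYP-D3(BJ)/def2-SVP on the data set's geometries. For the shift of the isopropyl group the calculation gives a barrier of 73.5 kcal/mol in electronic energy at B3LYP-D3/TZVP in the gas phase (above the reactant as the data set optimised it on its own). On that number, the blind forecast of 52.0 kcal/mol for the barrier in electronic energy at B3LYP-D3/TZVP in the gas phase (above the reactant as the data set optimised it on its own) came out 21.5 kcal/mol too low. Comparing the two sides, the calculation gives a reaction energy of 23.4 kcal/mol in electronic energy at B3LYP-D3/TZVP in the gas phase (between the molecules of the two sides, each as the data set optimised it on its own). For the way back, from the product to the conjugated reactant, the calculation gives a reverse barrier of 50.1 kcal/mol in electronic energy at B3LYP-D3/TZVP in the gas phase (above the product as the data set optimised it on its own).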